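I start with what the forecaster could see. It had the two drawn molecules, the list of bonds that change, the level and the medium. It had no energy, no length, no bond order. I want to walk the same road and then check each stop.

The structures come before anything else. The whole change is `FC(F)(F)/[CH:6]=[CH:1]/[CH:9]=[CH2:5].O=C1OC[CH:4]=[CH:2]1>>O=C1OC[C@@H:4]2[CH2:5][CH:9]=[CH:1][C@@H:6](C(F)(F)F)[C@H:2]12`. For names, partner A is `[CH2:5]=[CH:9]/[CH:1]=[CH:6]/C(F)(F)F`, which bears C1, C5, C6 and C9, and partner B is `O=C1[CH:2]=[CH:4]CO1`, which bears C2 and C4. In partner A the trifluoromethyl group stands on C6, and C5 is a plain methylene end. In partner B, C2 is joined to the carbonyl carbon, and C4 is joined to the ring methylene that bears oxygen. C5-C4 forms and C6-C2 forms. C9-C1 rises to a double bond, while C5-C9, C1-C6 and C2-C4 drop from double to single bonds. The reacting atoms make a ring of six at the saddle point, and the approach is exo.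

Now the forecaster's road. The forecaster reasoned that the trifluoromethyl group pulls density out of the diene. It reasoned that both partners would then be poor in electrons, so the orbital match should be mediocre. From that the forecaster expected a barrier above that of a plain diene with a plain alkene. On the lengths, the forecaster thought C5 the more nucleophilic end and C4 the better place to accept. The C5-C4 contact should then be the tighter of the two. The forecaster expected C6-C2 to stay wider, since C6 was thought to be poorer in orbital density. Weighing its barrier against a ring closure that should release energy, the forecaster expected a central transition state.

Then the calculation, one stop at a time. I take geometry before energy. The optimised saddle point has a C5-C4 distance of 2.13 Å at the transition state. On that contact, the forecast of 2.12 Å for C5-C4 came out 0.01 Å too short, which counts as a hit. I commit to it and move to the other new bond. Here the structure shows a C6-C2 distance of 2.38 Å. The forecast of 2.40 Å for C6-C2 came out 0.02 Å too long, which counts as a hit.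

Next, how high is the climb? I need a convention before I quote any energy: barriers are counted from the separated molecules; unless something else is named they are given in electronic energy, in the gas phase, at ωB97M-V/def2-TZVP//B3LYP-D3(BJ)/def2-SVP. The calculation finds a barrier in electronic energy above the separated molecules at ωB97M-V/def2-TZVP//B3LYP-D3(BJ)/def2-SVP in the gas phase that comes to 23.9 kcal/mol. For the height, then, the blind forecast of 26.0 kcal/mol for the barrier in electronic energy above the separated molecules at ωB97M-V/def2-TZVP//B3LYP-D3(BJ)/def2-SVP in the gas phase came out 2.1 kcal/mol too high.

What lies beyond the saddle point? The two sides are linked by a reaction energy in electronic energy between the separate, relaxed molecules of the two sides at ωB97M-V/def2-TZVP//B3LYP-D3(BJ)/def2-SVP in the gas phase that comes to -45.4 kcal/mol.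

One question is left: where on the way does the saddle point stand? I need a yardstick for that: by bond order is meant the Wiberg bond order in the IAO basis, by charge the IAO charge, at B3LYP-D3(BJ)/def2-SVP. By that yardstick, C5-C4 has covered 42% of the way to its product bond order at the transition state. Likewise C6-C2 has covered 30% of the way to its product bond order. As a single figure, the two forming bonds have made 36% of their change in bond order on average. Regarding the position, the blind forecast that the transition state would be central does not hold: this is an early transition state.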